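Trust nothing yet but the drawing. The reaction as drawn is `O=c1o[cH:1][cH:3][cH:9][cH:7]1.CS[CH:6]=[CH2:2]>>CS[C@H:6]1[C@@H:7]2C(=O)O[C@@H:1]([CH:3]=[CH:9]2)[CH2:2]1`. The six-membered ring of `O=c1[cH:7][cH:9][cH:3][cH:1]o1` holds a carbonyl carbon and a ring oxygen side by side. C1 stands directly on that ring oxygen, and C7 stands directly on the carbonyl carbon. Between C1 and C7 lie C3 and C9, each carrying one hydrogen and nothing else. In `[CH2:2]=[CH:6]SC`, C6 carries a sulfur atom, which in turn carries a methyl group, and C2 is a methylene end. The step drawn here, read from left to right, is a Diels-Alder reaction of a 2-pyrone with an alkene. Two bonds form, C7-C6 and C1-C2, so a new six-membered ring closes through C1, C3, C9, C7, C6 and C2. The ester link of the old ring stays in place and now bridges C1 and C7. C6-C2, C3-C1 and C7-C9 each drop to a single bond. C9-C3 rises to a double bond. The sulfur group stays on C6, and C7 keeps the carbonyl carbon beside it.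

That much is drawing. The rest needs numbers, and their terms come now. The setting, unless another is named: electronic energy, B3LYP-D3(BJ)/def2-SVP, the gas phase; a barrier is measured from the complex of the two partners. The charges are IAO charges and the bond orders are of Wiberg's kind, in the IAO basis.

Take the two bonds in question, C1-C2 and C7-C6. What are their lengths on the path, and at what energy? At 4% of the stretch of the path in which the bonds change the electronic energy at B3LYP-D3(BJ)/def2-SVP in the gas phase is 8.2 kcal/mol above the complex of the two partners, with C7-C6 at 2.97 Å (bond order 0.04), C1-C2 at 2.43 Å (0.10).

A drawing names no saddle point. Where does the transition state lie? The transition state comes at 36% of the stretch of the path in which the bonds change. How high is that saddle point? The calculation finds a barrier in electronic energy above the complex of the two partners at B3LYP-D3(BJ)/def2-SVP in the gas phase that comes to 20.1 kcal/mol. Right beside it stands a barrier in electronic energy above the complex of the two partners at ωB97M-V/def2-TZVP//B3LYP-D3(BJ)/def2-SVP in the gas phase that comes to 23.6 kcal/mol.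

How far have the bond changes come at that saddle point? Judged by how far the bond changes have come at the transition state, 39% on average (under 40% early, over 60% late), the transition state is early; the per cent of the stretch says where it lies on the way, which is another measure. Which of C1-C2 and C7-C6 has moved further there? C1-C2 is further along than C7-C6 at the transition state. The path has a single stage.

One saddle point leaves a question open on the two bonds. Do C1-C2 and C7-C6 change together, or one after the other? Along the path C1-C2 changes before C7-C6. On the stretch itself, C1-C2 is half changed at 33% of the stretch of the path in which the bonds change, and C7-C6 is half changed at 63% of that stretch.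

Marks alone convince nobody. What are the lengths of C7-C6 and C1-C2 beyond the saddle point? At 74% of the stretch of the path in which the bonds change the electronic energy at B3LYP-D3(BJ)/def2-SVP in the gas phase is 8.0 kcal/mol above the complex of the two partners, with C7-C6 at 2.19 Å (bond order 0.60), C1-C2 at 1.58 Å (0.92). At 74% of that stretch the path is not yet at its end: the energy there lies 26.8 kcal/mol above the minimum at the product end of the path. The calculation gives a -18.8 kcal/mol reaction energy in electronic energy between the minima at the two ends of the path at B3LYP-D3(BJ)/def2-SVP in the gas phase.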